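Which bonds have to break in `C[c:1]1[n:6][n:8][n:9](-c2cccc(-c3ccoc3)c2)[n:5]1>>C[C:1]#[N+:5][N-:9]c1cccc(-c2ccoc2)c1.[N:6]#[N:8]`, which ones change their order, and how high is the barrier?

The step drawn here, read from left to right, is a loss of dinitrogen from a 2,5-disubstituted tetrazole to a nitrile imine.

C1-N6 and N9-N8 are the two bonds that have to break, and C1-N5 and N8-N6 are the two that change their order. No bond forms between atoms that were apart.

Now look at the reactant. It is a five-membered ring of one carbon and four nitrogens. Going round from C1, the ring atoms are N6, N8, N9 and N5, and N5 is bonded back to C1. C1 carries a methyl group. N9 carries a phenyl ring, and that phenyl ring bears a furan ring at its meta position, attached through a furan carbon that is not next to the furan oxygen. N5 carries no substituent, and neither do N6 and N8.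

N6 and N8 are neighbours in the ring, and the two bonds that break are the ones that tie this pair to the rest of it: C1-N6 on one side, N9-N8 on the other. So the pair leaves as a molecule of its own, `[N:6]#[N:8]`, with N8-N6 drawn as a triple bond. What remains, `C[C:1]#[N+:5][N-:9]c1cccc(-c2ccoc2)c1`, is an open chain of C1, N5 and N9. C1-N5 is drawn there as a triple bond, N5 has a formal positive charge, and N9 has a formal negative charge.

Counted from the minimum at the reactant end of the path: electronic energies, gas phase, geometries from B3LYP-D3(BJ)/def2-SVP throughout.

Between M06-2X/def2-TZVP and ωB97M-V/def2-TZVP this step's barrier moves by +1.3 kcal/mol: from 45.6 kcal/mol to 46.9 kcal/mol.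

For that change the class's median is +1.3 kcal/mol over 40 steps computed alike; eight of ten lie between +0.4 kcal/mol and +1.5 kcal/mol; this step lies inside that span.

For a next step of this class computed alike: add the class's median to the barrier at M06-2X/def2-TZVP and allow for 0.9 kcal/mol: so near the sum came to the barrier at ωB97M-V/def2-TZVP in eight of ten or more of these steps.

For this step the sum is 46.9 kcal/mol and the barrier at ωB97M-V/def2-TZVP 46.9 kcal/mol: 0.0 kcal/mol apart, within the allowance.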